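The reactant `C/[N:8]=[N:6]\[CH2:4][CH:1](C)[OH:3]` carries a hydroxyl group on C1, which also bears a methyl group and is joined through C4 to the azo unit. N6 is attached to C4, and N8, the other azo nitrogen, bears a methyl group. Counting from H3 through O3, C1, C4 and N6 to N8 gives six atoms, so a ring of six reacting atoms can close when H3 reaches N8. The products are `C[CH:1]=[O:3]` and `[CH2:4]=[N:6][NH:8]C`. To get there, N8-H3 forms, O3-H3 breaks and C1-C4 breaks. In the drawn structures C1-O3 rises to a double bond, C4-N6 rises to a double bond, and N6-N8 drops to a single bond.

From the structures alone, a forecaster expected a single event through that six-membered ring, with one saddle and no hidden intermediate. The forecaster reasoned that the hydroxyl hydrogen should be the most mobile participant. It reasoned that its shift toward the azo nitrogen would prepare the neighbouring nitrogen to take up electron density from the carbon-carbon bond. The forecaster thought the carbon-carbon bond stiff and strong, so the hydrogen transfer was expected to come before the cleavage. The saddle point was expected to be central, with the hydrogen partly transferred and the heavy-atom bond partly broken. For the height, the forecaster assumed the usual cost of such a fragmentation, and it reasoned that a good hydrogen acceptor and stabilized products should reduce that cost.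

Two conventions are needed to follow the path. For the energies, what follows is electronic energy at B3LYP-D3(BJ)/def2-SVP in the gas phase wherever nothing else is named, with each barrier counted from the minimum at the reactant end of the path. For the bonds, bond orders are Wiberg bond orders in the IAO basis.

At the reactant end of the active stretch, the things to look at are the distance from H3 to N8 and the state of the two bonds that are to break: 2% into the stretch of the path in which the bonds change, the electronic energy at B3LYP-D3(BJ)/def2-SVP in the gas phase stands at 9.7 kcal/mol above the minimum at the reactant end of the path; N8-H3 is 2.03 Å long (bond order 0.03), O3-H3 is 0.97 Å long (0.82), C1-C4 is 1.66 Å long (0.89).

What to look at next is the top of the profile, where the position of H3 between its two partners can be set beside the separation of C1 and C4. There, 64% into that stretch the energy stands at 36.0 kcal/mol; N8-H3 is 1.33 Å long (bond order 0.39), O3-H3 is 1.18 Å long (0.47), C1-C4 is 2.16 Å long (0.40). On the location of the saddle point, the transition state comes at 64% of the stretch of the path in which the bonds change. For the two bonds to hydrogen, O3-H3 and N8-H3 are about equally far along at the transition state.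

The questions posed at the outset can now be taken in turn. On the shape of the path: the blind forecast that the path would run in one stage holds: the path runs in one stage. On the position of the saddle point: the forecast that the transition state would be central holds: judged by how far the bond changes have come, the transition state is central. On the sequence of hydrogen transfer and carbon-carbon cleavage: the forecast that N8-H3 would change before C1-C4 along the path has the numbers leaning against it: the bond orders at the transition state put C1-C4 ahead, though it does not lead by enough on every measure for a firm call.

There remains the height. The path's own profile yields a barrier of 36.0 kcal/mol in electronic energy above the minimum at the reactant end of the path at B3LYP-D3(BJ)/def2-SVP in the gas phase. A single-point evaluation on the same geometries yields a barrier of 43.8 kcal/mol in electronic energy above the minimum at the reactant end of the path at ωB97M-V/def2-TZVP//B3LYP-D3(BJ)/def2-SVP in the gas phase. On the height, the blind forecast of 30.0 kcal/mol for the barrier in electronic energy above the minimum at the reactant end of the path at B3LYP-D3(BJ)/def2-SVP in the gas phase came out 6.0 kcal/mol too low.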